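Question: for the addition written as `CC[C:1]1=[CH:3][CH:7]=[CH:8]C1.O=C[C:6](Cl)=[CH2:4]>>CC[C@:1]12C[C@H:8]([CH:7]=[CH:3]1)[C@:6](Cl)(C=O)[CH2:4]2`, how high is the barrier, how long are the two new bonds at the transition state, and where on the path does that transition state lie?

The forecaster could see the drawn structures, the list of bonds that change, the endo and s-cis shape of the six-membered ring of reacting atoms, and the level and medium asked for. It could see no energy, no length and no bond order. To fix the names, partner A is `CC[C:1]1=[CH:3][CH:7]=[CH:8]C1`, which bears C1, C3, C7 and C8, and partner B is `[CH2:4]=[C:6](Cl)C=O`, which bears C4 and C6. In the drawing C1 bears the ethyl group and C8 bears a hydrogen. C6 bears both the chlorine and the aldehyde group, and C4 is a methylene end. C1-C4 forms and C8-C6 forms, which turns the five-membered ring into a bicyclic skeleton.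

The forecaster reasoned that the groups on C6 polarise the double bond of the alkene toward C4 as its reactive end. It thought that C4 has the fewest neighbours of all the reacting atoms, so it expected C1-C4 to be the tighter contact despite the ethyl group on C1. The forecaster argued that C6 is on the way to four carbon or chlorine neighbours and feels a weaker electronic pull, so C8-C6 should stay the longer of the two. With both contacts still long, the forecaster expected an early transition state, as it would for a ring-forming addition that releases energy. For the barrier, the forecaster assumed that an electron-rich diene and an electron-poor alkene would help each other, and it expected the substituents at C1 and C6 to add something back.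

Now the geometry of the saddle point, starting at the methylene end. The optimised structure has C1-C4 measuring 2.02 Å at the transition state. The forecast of 2.20 Å for C1-C4 was 0.18 Å too long. At the other end of the alkene the calculation finds C8-C6 measuring 2.57 Å. For this contact, the forecast of 2.45 Å for C8-C6 was 0.12 Å too short, which counts as a hit.

The place on the path is read from bond orders, and by bond order is meant the Wiberg bond order in the IAO basis, by charge the IAO charge, at B3LYP-D3(BJ)/def2-SVP. By that count C1-C4 stands at 50% of its change in bond order at the transition state, and C8-C6 stands at 21% of its change in bond order. Over the pair, the two forming bonds have made 35% of their change in bond order on average. On the question of position, the blind forecast that the transition state would be early holds: the transition state is early.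

The energy remains, and a convention is needed: barriers are counted from the separated molecules; unless something else is named they are given in electronic energy, in the gas phase, at ωB97M-V/def2-TZVP//B3LYP-D3(BJ)/def2-SVP. The climb to the saddle point comes out as a 10.9 kcal/mol barrier in electronic energy above the separated molecules at ωB97M-V/def2-TZVP//B3LYP-D3(BJ)/def2-SVP in the gas phase. As to its height, the blind forecast of 14.0 kcal/mol for the barrier in electronic energy above the separated molecules at ωB97M-V/def2-TZVP//B3LYP-D3(BJ)/def2-SVP in the gas phase was 3.1 kcal/mol too high.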